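In the reaction as drawn, `CCO[C@H:7](C)[CH2:5][O:6][CH:1]=[O:3]>>CCO[C:7](C)=[CH2:5].[O:6]=[CH:1][OH:3]`, C7 carries an ethoxy group, a methyl group and the hydrogen H7, and its neighbour C5 is a methylene end bound to O6 of a formate group. The formate carbon C1 bears the carbonyl oxygen O3. The step drawn here, read from left to right, is an ester pyrolysis (syn elimination of an acid from a carboxylic or carbonic ester). The H7-O3 bond forms, the H7-C7 bond breaks and the C5-O6 bond breaks. C7-C5 gains double-bond character, O6-C1 rises to a double bond and C1-O3 drops to a single bond. The reacting atoms form a ring of six atoms at the transition state.

The forecaster reasoned that the ethoxy oxygen would donate into the developing double bond. Such donation should stabilize the transition region and should also stabilize the enol ether product. The forecaster judged the methylene end at C5 to be the less favourable side of that region, since it would build up little cationic character. It expected the formate carbonyl to serve as a good internal proton acceptor. The forecaster concluded that the ethoxy group would lower the barrier of this step. For the overall change, the forecaster reasoned that a carbon-oxygen single bond and a carbon-hydrogen bond would be traded for an oxygen-hydrogen bond and a pi bond. It judged that exchange to be uphill in electronic energy. The enol ether should trim that cost.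

What follows is electronic energy at ωB97M-V/def2-TZVP on geometries from B3LYP-D3(BJ)/def2-SVP in the gas phase wherever nothing else is named, with each barrier counted from the reactant at its lowest located minimum. The calculation arrives at a barrier of 59.4 kcal/mol in electronic energy above the reactant at its lowest located minimum at ωB97M-V/def2-TZVP//B3LYP-D3(BJ)/def2-SVP in the gas phase. The blind forecast of 45.0 kcal/mol for the barrier in electronic energy above the reactant at its lowest located minimum at ωB97M-V/def2-TZVP//B3LYP-D3(BJ)/def2-SVP in the gas phase was 14.4 kcal/mol too low.

The series of energy kinds starts from that bare electronic value. Zero-point energy brings a barrier of 54.6 kcal/mol in electronic energy with zero-point energy above the reactant at its lowest located minimum at ωB97M-V/def2-TZVP//B3LYP-D3(BJ)/def2-SVP in the gas phase. Thermal terms then give a barrier of 54.7 kcal/mol in enthalpy above the reactant at its lowest located minimum at ωB97M-V/def2-TZVP//B3LYP-D3(BJ)/def2-SVP in the gas phase. The harmonic treatment yields a barrier of 54.8 kcal/mol in free energy (harmonic, 1 atm) above the reactant at its lowest located minimum at ωB97M-V/def2-TZVP//B3LYP-D3(BJ)/def2-SVP in the gas phase. Handling the low modes after Grimme yields a barrier of 54.6 kcal/mol in free energy (low modes after Grimme, 1 atm) above the reactant at its lowest located minimum at ωB97M-V/def2-TZVP//B3LYP-D3(BJ)/def2-SVP in the gas phase. The standard state of a free energy names the pressure or the concentration at which each species is taken to be present. A change of standard state leads to a barrier of 54.8 kcal/mol in free energy (harmonic, 1 M) above the reactant at its lowest located minimum at ωB97M-V/def2-TZVP//B3LYP-D3(BJ)/def2-SVP in the gas phase. The same change with the Grimme treatment leads to a barrier of 54.6 kcal/mol in free energy (low modes after Grimme, 1 M) above the reactant at its lowest located minimum at ωB97M-V/def2-TZVP//B3LYP-D3(BJ)/def2-SVP in the gas phase.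

The zero of the count is a choice as well. The minimum at the reactant end of the path is a starting point of its own, and from there the calculation has a barrier of 58.4 kcal/mol in electronic energy above the minimum at the reactant end of the path at ωB97M-V/def2-TZVP//B3LYP-D3(BJ)/def2-SVP in the gas phase.

The step leads on to its products. The path ends with a reaction energy in electronic energy between the minima at the two ends of the path at ωB97M-V/def2-TZVP//B3LYP-D3(BJ)/def2-SVP in the gas phase that comes to 3.1 kcal/mol. The geometry method has a reaction energy in electronic energy between the minima at the two ends of the path at B3LYP-D3(BJ)/def2-SVP in the gas phase that comes to 2.2 kcal/mol. The products stand at a reaction energy in electronic energy between the separate, relaxed molecules of the two sides at ωB97M-V/def2-TZVP//B3LYP-D3(BJ)/def2-SVP in the gas phase that comes to 9.3 kcal/mol. The blind forecast of 11.0 kcal/mol for the reaction energy in electronic energy between the separate, relaxed molecules of the two sides at ωB97M-V/def2-TZVP//B3LYP-D3(BJ)/def2-SVP in the gas phase was 1.7 kcal/mol too high, which counts as a hit.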